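Let me start with what the four paths share. The starting structures are the same every time: `C[C:7](=[CH2:6])[C:5](C)=[O:9]` and `C1C[CH:3]=[CH:1]O1`. The enone offers a chain of four atoms, C6, C7, C5, O9. The cyclic enol ether offers its double bond, C3 and C1, and C1 is the carbon bonded to the ring oxygen. In every path the reacting atoms form a ring of six atoms at the transition state. In every path C6-C7 drops to a single bond and C5-O9 drops to a single bond, while C7-C5 rises to a double bond. The double bond between C1 and C3 becomes single as well. Two bonds form. That much is common ground.

Now the fork. There are two ways to pair the ends. Paths 1 and 2 join the methylene end to C3, so C6-C3 forms and O9-C1 forms. The product is `C[C:7]1=[C:5](C)[O:9][C@H:1]2OCC[C@H:3]2[CH2:6]1`, where C1 carries two oxygens. Paths 3 and 4 turn the enol ether round: C6-C1 forms and O9-C3 forms. The product is `C[C:7]1=[C:5](C)[O:9][C@H:3]2CCO[C@H:1]2[CH2:6]1`, with one oxygen on each of C1 and C3. Within each pairing there are two approaches. Path 1 is endo and path 2 is exo. Path 3 is endo and path 4 is exo.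

My questions are these. How far have the two new bonds come at each saddle point? How high is each barrier? How large is the gap between the pairings, and between endo and exo?

I take the bonds first, and I fix the measure: by bond order is meant the Wiberg bond order in the IAO basis, at B3LYP-D3(BJ)/def2-SVP. On path 1, C6-C3 has covered 51% of the way to its product bond order at the transition state of path 1, and O9-C1 has covered 20% of the way to its product bond order. I note that at the transition state of path 1, C6-C3 is further along than O9-C1. As for its position, the transition state of path 1 is early.

Path 3 next, same approach, other pairing. Here C6-C1 has covered 47% of the way to its product bond order at the transition state of path 3, and O9-C3 has covered 31% of the way to its product bond order. Again I commit: at the transition state of path 3, C6-C1 is further along than O9-C3, and the transition state of path 3 is early.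

Path 4 is the exo partner of that pairing. There C6-C1 has covered 47% of the way to its product bond order at the transition state of path 4, and O9-C3 has covered 34% of the way to its product bond order. In the calculation the transition state of path 4 is central.

Path 2 brings me back to the pairing of path 1. Now C6-C3 has covered 49% of the way to its product bond order at the transition state of path 2, and O9-C1 has covered 22% of the way to its product bond order. I write it down: at the transition state of path 2, C6-C3 is further along than O9-C1, and the transition state of path 2 is early.

How evenly do the two bonds grow, path by path? The four saddle points line up in rising order of the synchronicity at the transition state: path 1, 0.57, and path 2, 0.61, about the same; path 3, 0.79, and path 4, 0.84, about the same.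

Now I need energies. The convention: energies are given in electronic energy at ωB97M-V/def2-TZVP//B3LYP-D3(BJ)/def2-SVP in the gas phase, unless something else is named, and a barrier is counted from the separated molecules. The computed barriers stand in rising order of the barrier in electronic energy above the separated molecules at ωB97M-V/def2-TZVP//B3LYP-D3(BJ)/def2-SVP in the gas phase: path 1, 21.4 kcal/mol; path 2, 23.2 kcal/mol; path 3, 29.2 kcal/mol, and path 4, 29.2 kcal/mol, about the same.

The verdict comes next. By the calculation, path 1 is favoured over path 2, of the paths computed. For the endo and exo pair of that pairing, the barrier in electronic energy above the separated molecules at ωB97M-V/def2-TZVP//B3LYP-D3(BJ)/def2-SVP in the gas phase of path 2 lies 1.8 kcal/mol above that of path 1. Across the pairings, endo against endo, the barrier in electronic energy above the separated molecules at ωB97M-V/def2-TZVP//B3LYP-D3(BJ)/def2-SVP in the gas phase of path 3 lies 7.8 kcal/mol above that of path 1.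

One quantity is left, the products. The four reactions are ordered in rising order of the reaction energy in electronic energy between the separate, relaxed molecules of the two sides at ωB97M-V/def2-TZVP//B3LYP-D3(BJ)/def2-SVP in the gas phase: path 2, -31.1 kcal/mol, and path 1, -31.0 kcal/mol, about the same; path 3, -26.7 kcal/mol, and path 4, -26.7 kcal/mol, about the same.

Does the reaction energy go along with the barrier here?

Among the four paths, in every pair that differs in both, the lower barrier in electronic energy above the separated molecules at ωB97M-V/def2-TZVP//B3LYP-D3(BJ)/def2-SVP in the gas phase goes with the lower reaction energy between the separate, relaxed molecules of the two sides; in one further pair the barrier differs though the reaction energy does not.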